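Three nitrogens in a row make up the reacting end of `C/[N:9]=[N+:7](\C)[N-:8]C(=O)CC#N`. The terminal nitrogen N9 bears a methyl group and is drawn doubly bonded to N7. N7 bears a second methyl group and the formal positive charge. N8, at the far end of the chain, bears the formal negative charge and an acyl group: a carbonyl carbon joined through a methylene to a cyano group. The other reactant, `C[C:2]#[CH:4]`, is a terminal alkyne, in which C2 bears a methyl group and C4 bears a hydrogen.

The ends of the nitrogen chain differ from one another, and so do the ends of the triple bond: a methylated nitrogen and an acylated nitrogen on one side, a methylated carbon and a hydrogen-bearing carbon on the other. The reaction as drawn pairs them in one way, N9 with the hydrogen-bearing C4 and N8 with the methyl-bearing C2, and leads to `C[N:9]1[N:7](C)[N:8](C(=O)CC#N)[C:2](C)=[CH:4]1`. Two bonds form in the same step, N9-C4 and N8-C2. The product is a ring of five atoms, three nitrogens and two carbons, with methyl groups on N9, N7 and C2, the acyl group on N8 and the hydrogen on C4. Every nitrogen of that ring is drawn neutral, with three single bonds. The carbonyl and the cyano group stand outside the ring, and none of their bonds is among those that change. At the saddle point the reacting atoms N9, N7, N8, C2 and C4 form a ring of five atoms. What remains is the height of that saddle point.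

Energies are electronic, at B3LYP-D3(BJ)/def2-SVP; the barrier is counted from the complex of the two partners; each number in a solvent rests on single points at the gas-phase geometries and is set against the gas phase; 0.5 kcal/mol or less counts as about the same. For this ring closure the calculation gives a barrier of 13.6 kcal/mol in the gas phase. Acetonitrile raises the barrier by 1.8 kcal/mol in the conductor-like model and raises it by 2.0 kcal/mol in SMD. Toluene raises the barrier by 1.0 kcal/mol in the conductor-like model and raises it by 0.6 kcal/mol in SMD. Acetonitrile leaves the barrier 0.8 kcal/mol above where toluene leaves it, both in the conductor-like model. The charges are IAO charges. The labelled atoms are the chain nitrogens N9, N7 and N8 and the alkyne carbons C2 and C4: at them N9-C4 forms, N8-C2 forms, N9-N7 drops to a single bond and C4-C2 drops to a double bond. The labelled atoms bear 0.27 e less charge, whatever its sign, at the transition state than at the reactant end of the path. Take 100 steps computed alike whose labelled atoms bear over 0.10 e less charge, signs aside, at the transition state: acetonitrile in the conductor-like model lowers the barrier in 31 of them, leaves it about the same in 35 and raises it in 34; this step is among the 34 with the higher barrier; in SMD acetonitrile raises this step's barrier.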